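Which groups sit on the reacting atoms of `C[N:5]1[C:3](=[O:4])[C:9](=O)[CH:8]=[C:1]1C(F)(F)F>>C/[N:5]=[C:1](\C(F)(F)F)[CH:8]=[C:9]=O.[C-:3]#[O+:4]`? N5 carries a methyl group and is bonded to C3 and to C1. C1 carries a trifluoromethyl group and is doubly bonded to C8. C8 carries one hydrogen. C9 carries a carbonyl oxygen and C3 carries another, O4, so two carbonyl carbons are bonded to each other, with C3 between C9 and N5.

What are the molecules on each side? The reactant `C[N:5]1[C:3](=[O:4])[C:9](=O)[CH:8]=[C:1]1C(F)(F)F` is a five-membered ring of one nitrogen and four carbons. The ring runs N5, C3, C9, C8, C1 and closes back on N5. On the other side stand two molecules: the open-chain product `C/N=C(/C=C=O)C(F)(F)F` and carbon monoxide `[C-]#[O+]`. As drawn, from left to right, this step is a loss of carbon monoxide from a pyrrole-2,3-dione to an imidoylketene.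

Which bonds break? Two bonds break, N5-C3 and C3-C9. These are the two ring bonds at C3, so C3 departs with O4 and with nothing else. Both are single bonds as drawn. No new bond joins atoms that were apart in the reactant: every other change in the step is a change of order between atoms already bonded.

What happens inside the departing unit? C3-O4 is drawn as a double bond in the reactant and as a triple bond in carbon monoxide, where C3 bears a formal negative charge and O4 a formal positive charge.

What happens to the four ring atoms that stay bonded? They form an open chain, N5, C1, C8, C9. N5-C1 rises to a double bond. C8-C1 drops to a single bond. C9-C8 rises to a double bond. C9 therefore ends with two double bonds, one to C8 and one to its oxygen, and that end of the chain is the ketene unit. The other end, N5 doubly bonded to C1, is the imidoyl part.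

Where do the groups end up? No group moves from one atom to another in this step. The methyl group remains on N5, whose two neighbours are now the methyl carbon and C1. The trifluoromethyl group remains on C1, which is bonded to N5 and C8. The hydrogen remains on C8, between C1 and C9. The oxygen on C9 remains there as the oxygen of the ketene unit.

Energies are electronic, at B3LYP-D3(BJ)/def2-SVP in the gas phase, counted from the minimum at the reactant end of the path; how far a bond has come means the share made of its change in Wiberg bond order between the path's two ends. 43.2 kcal/mol is the barrier, +34.9 kcal/mol the reaction energy. The saddle point has N5-C3 at 2.08 Å (bond order 0.32) and C3-C9 at 2.24 Å (bond order 0.26).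

On the mean the two breaking bonds have come 71% of their way at the saddle point; the 49 steps of its class computed alike show a median of 75%, eight of ten between 71% and 78%: this step lies at the lower edge of that span. Halved at the median of their reaction energies, +39.7 kcal/mol, these steps show a median of 73% at the saddle points of the less uphill half and of 75% in the other half: in this class the bonds have come less far at the saddle points of the less uphill steps; this step is of the less uphill half. From class to class: of the 87 classes computed alike, the third whose median reaction energies are the most downhill (-107.9 kcal/mol to -31.5 kcal/mol) has its classes' saddle points at a median of 27%, the middle third 39%, the third at the uphill end (-9.5 kcal/mol to +39.7 kcal/mol) 51%; this step's class, at +39.7 kcal/mol, is of the last third; for related steps textbooks know this direction, the more downhill the earlier the saddle point, as the Hammond postulate. For steps of this kind the more reliable ωB97M-V/def2-TZVP puts the reaction energy about 9 kcal/mol lower than B3LYP-D3(BJ)/def2-SVP does, which would make it about +26 kcal/mol for this step. At ωB97M-V/def2-TZVP the median reaction energy for this step's class would be about +31 kcal/mol in place of +39.7 kcal/mol.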